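`CC(=O)O[C:7](/[CH:1]=[N:4]/C)=[C:2](C)[CH3:9]>>CC(=O)O/[C:7](=[CH:1]/[NH:4]C)[C:2](C)=[CH2:9]`

`C/[N:4]=[CH:1]/[C:7](C(F)(F)F)=[C:2](C)[CH3:9]>>C[NH:4]/[CH:1]=[C:7](/C(F)(F)F)[C:2](C)=[CH2:9]`

One class holds both reactions shown: taken from left to right as drawn, either one is a [1,5] sigmatropic shift of hydrogen from a methyl group, cis to the imine carbon and facing the lone pair of nitrogen, to the nitrogen of a 1-azadiene, giving a dienamine.

Common to the acetoxy member and the trifluoromethyl member is the chain of atoms N4, C1, C7, C2 and C9, with a methyl group on N4 and a further methyl group on C2. On the left-hand side of each reaction stands an imine, with C1 double-bonded to N4, joined through C7 to an alkene whose double bond is C2-C7; C9 is a methyl carbon that carries H9. On the right-hand side of each stands a dienamine with a methylene end at C9. In both members, H9-N4 forms and H9-C9 breaks. C9-C2 rises to a double bond and C7-C1 rises to a double bond; C2-C7 drops to a single bond and C1-N4 drops to a single bond. The one group that is changed stands on C7: the acetoxy member has an acetoxy group, bound through its oxygen, and the trifluoromethyl member has a trifluoromethyl group, bound through its carbon. On both sides of each reaction the group sits on C7, an atom in two of the changing bonds, C7-C1 and C2-C7. N4 and C9 are each two bonds from C7.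

Either member's reaction energy is a difference between the reactant and the product, each at its lowest located minimum: right-hand side less left-hand side; a difference of 1.0 kcal/mol or less is too close to call; above that, the lower reaction energy is the more negative or less positive one; what is compared throughout is the electronic reaction energy at B3LYP-D3(BJ)/def2-SVP; structures are not part of the comparison: reactants and products are the gas-phase ones in both media.

In the gas phase, 5.0 kcal/mol is computed as the reaction energy of the acetoxy member, -2.2 kcal/mol as that of the trifluoromethyl member: the trifluoromethyl member is lower in reaction energy by 7.2 kcal/mol.

The acetoxy member's reaction energy in a conductor-like polarizable continuum model of acetonitrile amounts to 4.0 kcal/mol, the trifluoromethyl member's to -4.0 kcal/mol; the two differ by 8.0 kcal/mol, with the trifluoromethyl member the lower.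

The difference, the trifluoromethyl member's reaction energy less the acetoxy member's, is itself a reaction energy: that of a formal exchange, the trifluoromethyl member's reaction run forwards and the acetoxy member's run backwards.

Between the gas phase and the conductor-like model of acetonitrile the shifts in reaction energy are -1.0 kcal/mol for the acetoxy member, -1.8 kcal/mol for the trifluoromethyl member; with its sign, the difference is -7.2 kcal/mol before and -8.0 kcal/mol after the change, 0.8 kcal/mol apart.

Within the class (146 counted pairs from 120 reactions), one reaction energy shifts by 0.7 kcal/mol and a pair's difference by 0.9 kcal/mol (median sizes); in eight pairs out of ten the difference changes by 1.9 kcal/mol at most; ranking is possible in the gas phase for 95 pairs: in the conductor-like model of acetonitrile the ranking comes out the same in 87, opposite in none, too close to call in 8; this pair was itself counted for the class.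

For one more pair from the class, no correction is applied: the difference in the gas phase is taken over in the conductor-like model of acetonitrile, and eight times out of ten that misses by 1.9 kcal/mol or less; the ranking is kept in 87 of 95 ranked pairs; for a single reaction energy the median shift, 0.7 kcal/mol, is not above the 0.9 kcal/mol by which a difference changes; what is measured is the change of medium, not the error of the continuum model.

Held against that rule, this pair's difference changes by 0.8 kcal/mol, within the rule's 1.9 kcal/mol; the trifluoromethyl member stays the lower member, in the gas phase and in the conductor-like model of acetonitrile.

How often such an estimate holds was counted on some computed cases of the class; for further cases it may hold less often.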